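`c1(O)ccc(/C=C2/C(N([CH2:8][C:6]3([CH2:7][CH2:2][CH2:4][CH2:5][CH2:3]3)[CH3:1])C(S2)=O)=O)cc1`

A methyl group, C1, and a methylene, C8, share the ring carbon C6, and C8 leads on to the nitrogen of a sulfur-containing imide ring whose far edge carries an alkene bearing a hydroxyphenyl group.

`c1(O)ccc(/C=C2/C(N([CH2:8][C:6]3([CH2:7][CH2:2][CH2:4][CH2:5][CH2:3]3)[CH3:1])C(S2)=O)=O)cc1`

The moving part is the saturated carbon ring that runs C6-C7-C2-C4-C5-C3 and closes back on C6, and within it C6 alone carries groups other than hydrogen. No bond forms or breaks: this is a cyclohexane ring leaving its chair. In the chair, C1 on C6 is axial and C8 on C6 is equatorial. The origin of both energies and geometries is a neural network potential, OrbMol v2. The path starts from this chair, which need not be the lower one. The ring sets out as a chair and finishes as a twist-boat.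

The forecaster began from unsubstituted cyclohexane, taking the parent ring's cost of reaching the twist-boat and its barrier through the half-chair as the baseline, and then asked what the quaternary C6 changed. In the starting chair the methyl C1 stood axial and pressed on the axial hydrogens across the ring, a strain already paid at the start, while the bulky imide-bearing methylene C8 pointed outward with the heterocycle rotated clear. Leaving the chair seemed likely to relieve part of those contacts, as a twist-boat could place C6 where both substituents were roughly isoclinal, and the forecaster accordingly put the end point somewhat under the parent's. The relief looked incomplete, however, as the twist-boat also brought new gauche and eclipsing contacts between C8 and the ring. The barrier was judged to benefit less: driving the torsions about C6 toward eclipsing with two substituents was costly, so the favourable route flattened the far side of the ring near C2, C4 and C5 and kept C6 out of the flattened segment. The transition state was therefore placed near the parent value, perhaps a little under it. The distant hydroxyphenyl alkene and the thiazolidinedione ring were set aside as spectators, with only weak dispersion effects.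

The calculation followed the ring atoms from minimum to minimum over a saddle point, with the imide ring and the hydroxyphenyl group carried along. The potential was fitted to ωB97M-V/def2-TZVPD. At the saddle point the total pucker of the ring comes to 0.58 Å; it is 0.56 Å in the chair and 0.79 Å in the twist-boat. Counting starts at the first minimum, with gas-phase electronic energy. The path passes over a barrier of 11.3 kcal/mol. The path began from one starting conformer. On the barrier the forecaster named 10.2 kcal/mol, which is 1.1 kcal/mol too low. The second minimum sits 4.9 kcal/mol above the first. The profile gives 6.4 kcal/mol for the reverse step. The guess for the end minus the start, 5.0 kcal/mol, ended up 0.1 kcal/mol too high. The step ends short of the inverted chair, which was not calculated.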